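Let us start with what stands on the board: `C1CC1[NH2+:9][BH3-:6].C/[N:5]=[CH:2]/C1CC1>>C1CC1[NH:9][BH2:6].C[NH:5][CH2:2]C1CC1`. On the left, N9 carries a cyclopropyl group, the hydrogen H9 and the boron B6, and B6 carries H6 and two other hydrogens. N9 has a formal positive charge and B6 a formal negative one. In the partner, N5 carries a methyl group and is double-bonded to C2, and C2 carries a cyclopropyl group and one hydrogen. As drawn, from left to right, this step is a transfer of two hydrogens from an amine borane to an imine.

Reading the two sides against each other, we see H9-N9 and B6-H6 break, H9-N5 and H6-C2 form, and C2-N5 drop to a single bond. We have the saddle point and the minima on both sides from an optimisation at B3LYP-D3(BJ)/def2-SVP, and every other level we look at is a single point on those geometries. Two questions are open. How high is this barrier, and what does a change of level do to the number?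

The setting, unless another is named: electronic energy, B3LYP-D3(BJ)/def2-SVP, the gas phase, with a barrier measured from the separated molecules. We begin with the dispersion term: at B3LYP-D3(BJ)/def2-SVP, in electronic energy, the D3(BJ) dispersion term lowers the barrier, counted from the separated molecules, by 7.6 kcal/mol. Next we change the basis set: from B3LYP-D3(BJ)/def2-SVP to B3LYP-D3(BJ)/6-31G(d)//B3LYP-D3(BJ)/def2-SVP the barrier, counted from the separated molecules, rises by 2.5 kcal/mol; both barriers are in electronic energy in the gas phase. Now we change functional and basis set at once: from B3LYP-D3(BJ)/def2-SVP to M06-2X/def2-TZVP//B3LYP-D3(BJ)/def2-SVP the barrier, counted from the separated molecules, rises by 6.4 kcal/mol; both barriers are in electronic energy in the gas phase. We take one step along the same line with a third functional: from B3LYP-D3(BJ)/def2-SVP to ωB97M-V/def2-TZVP//B3LYP-D3(BJ)/def2-SVP the barrier, counted from the separated molecules, rises by 7.2 kcal/mol; both barriers are in electronic energy in the gas phase.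

So much for the shifts; what are the barriers themselves? The barrier in electronic energy above the separated molecules in the gas phase, always with the saddle point and the minima on both sides as optimised at B3LYP-D3(BJ)/def2-SVP, comes to 7.0 kcal/mol at B3LYP-D3(BJ)/def2-SVP, 14.6 kcal/mol at B3LYP/def2-SVP, 9.5 kcal/mol at B3LYP-D3(BJ)/6-31G(d), 13.4 kcal/mol at M06-2X/def2-TZVP and 14.2 kcal/mol at ωB97M-V/def2-TZVP.

Now the two ends of the path: where do the products lie against the starting molecules? We begin at the geometry's own level, with a reaction energy of -23.8 kcal/mol in electronic energy between the separate, relaxed molecules of the two sides at B3LYP-D3(BJ)/def2-SVP in the gas phase. Our second level gives a reaction energy of -24.3 kcal/mol in electronic energy between the separate, relaxed molecules of the two sides at B3LYP/def2-SVP//B3LYP-D3(BJ)/def2-SVP in the gas phase. The change of basis set brings a reaction energy of -21.9 kcal/mol in electronic energy between the separate, relaxed molecules of the two sides at B3LYP-D3(BJ)/6-31G(d)//B3LYP-D3(BJ)/def2-SVP in the gas phase. Then we write down a reaction energy of -24.8 kcal/mol in electronic energy between the separate, relaxed molecules of the two sides at M06-2X/def2-TZVP//B3LYP-D3(BJ)/def2-SVP in the gas phase. The board closes with a reaction energy of -23.9 kcal/mol in electronic energy between the separate, relaxed molecules of the two sides at ωB97M-V/def2-TZVP//B3LYP-D3(BJ)/def2-SVP in the gas phase.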